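Look at the board with me, and take this reaction from left to right: `C1CCC[C@H]([C@H:9]1N(C(=O)CC)c1cccc(C)c1)N(C)C.[O:3][N:8]1C(c2c(C1=O)cccc2)=O>>C1C[C@@H](N(C)C)[C:9](N(C(CC)=O)c2cccc(c2)C)CC1.c12C([N:8](C(c1cccc2)=O)[OH:3])=O`. At first sight the forecaster pictured an oxygen-centred radical taking a tertiary hydrogen from a ring carbon next to nitrogen. Read left to right, the step is a hydrogen atom transfer to the phthalimide N-oxyl radical. The forecaster saw the structures, the changing bonds, the method and what was asked, and no number.

How strong should the two bonds to hydrogen be? The forecaster judged that the new oxygen-hydrogen bond would be only moderately strong. It reasoned that a stabilised oxyl radical and an electron-withdrawing imide would make it so. It thought that C9-H9 would be weakened by its tertiary carbon and by the nearby nitrogen. It expected less help from an amide nitrogen than from an amine, since that lone pair would be shared with the carbonyl and the aryl ring.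

And what about reaching H9 at all? The forecaster thought the amide and the neighbouring amino substituent would shield that hydrogen, and it expected this to raise the barrier somewhat. It expected polar stabilisation from the substrate to lower the barrier. It assumed that the partners would lose some of their weak binding at the saddle point, and that this should add to the climb.

Where should the hydrogen sit at the transition state? The forecaster pictured it roughly between carbon and oxygen. It reasoned that a carbon-hydrogen bond would be intrinsically longer than an oxygen-hydrogen bond. It expected the stretched C9-H9 distance to exceed the forming H9-O3 distance for that reason.

Now you can open the calculation. Barriers count from the complex of the two partners, as gas-phase electronic energy. OrbMol v2 (a neural network potential) produced energies and structures. The potential imitates ωB97M-V with def2-TZVPD. Every electronic energy carries a correction from a small network taught on related steps at the potential's target DFT level.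

How high is the climb? The calculation returns a barrier that comes to 21.1 kcal/mol. The blind forecast of 13.0 kcal/mol for the barrier turned out 8.1 kcal/mol too low. Only one starting arrangement and conformer of the partners was followed.

And the energy balance of the step? The step carries a 6.9 kcal/mol reaction energy, from the first minimum to the last, with the products still together as one complex.

Turn now to the geometry, and begin with the radical partner. The phthalimide oxyl shows an N8-O3 separation of 1.25 Å at the reactant end, an N8-O3 distance of 1.32 Å in the transition structure and an N8-O3 distance of 1.36 Å at the product end of the path.

Next, take C9-H9, which breaks. The reactant shows C9-H9 at 1.10 Å at the start of the path, and the transition state shows C9-H9 at 1.30 Å in the transition state. The guess of 1.30 Å for C9-H9 turned out right to the printed digit.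

What of the bond that forms? The product shows an H9-O3 distance of 0.98 Å in the path's last minimum, and the transition state shows an H9-O3 length of 1.29 Å in the transition structure. The forecast of 1.20 Å for H9-O3 was 0.09 Å too short. Zero-point energy is not part of the electronic energies, while a hydrogen moves in this step.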